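`COC(OC)/[CH:5]=[S+:1]/[O-:8].FC(F)(F)[C:7]#[CH:4]`

Let us start from the ring in which the bonds change: C5, S1 and O8 of the one molecule, C4 and C7 of the other, five atoms in all. C5-C4 forms at one end of this ring and O8-C7 at the other, while C5-S1 drops to a single bond and C4-C7 drops to a double bond. The partner in both reactions is `[CH:4]#[C:7]C(F)(F)F`, with the trifluoromethyl group on C7.

What we change is the group on C5: dimethoxymethyl in `COC(/[CH:5]=[S+:1]/[O-:8])OC`, isopropyl in `CC(C)/[CH:5]=[S+:1]/[O-:8]`. That group sits directly on an atom that gains a bond, and nothing else differs between the two reactions. So we have some questions to put on the board. How high is the barrier in each member? How long is C5-C4 at each transition state, and how long is O8-C7? What charge sits on the carbons that join? Where does each member end up?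

We begin with the energies: the level is ωB97M-V/def2-TZVP//B3LYP-D3(BJ)/def2-SVP in the gas phase and the energies are given in electronic energy, unless something else is named; a barrier is counted from the separated molecules. In the calculation, from the isopropyl member to the dimethoxymethyl member the barrier in electronic energy above the separated molecules at ωB97M-V/def2-TZVP//B3LYP-D3(BJ)/def2-SVP in the gas phase goes down by 2.5 kcal/mol, from 19.2 kcal/mol to 16.7 kcal/mol.

Now we look at the two transition states, one bond at a time. For this part, by bond order is meant the Wiberg bond order in the IAO basis, by charge the IAO charge, at B3LYP-D3(BJ)/def2-SVP. Where on the path do the two saddle points stand? The transition state is early in both members.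

We take C5-C4 next, the bond on the carbon that carries the changed group. C5-C4 at the transition state of the isopropyl member, 2.23 Å, is longer than that bond at the transition state of the dimethoxymethyl member, 2.18 Å. Then we turn to O8-C7, at the other end of the ring: O8-C7 at the transition state of the isopropyl member, 2.15 Å, is shorter than that bond at the transition state of the dimethoxymethyl member, 2.20 Å.

What charge does the calculation find on C5 itself? The charge on C5 at the transition state of the isopropyl member, -0.27 e, is more positive than that at the transition state of the dimethoxymethyl member, -0.30 e. Across the forming bond, on C4, the isopropyl member carries a charge of -0.21 e on C4 at the transition state of the isopropyl member, and the dimethoxymethyl member carries a charge of -0.19 e on C4 at the transition state of the dimethoxymethyl member. At the other end of the ring, the two members are about the same in the charge on O8 and the charge on C7, all at the transition state.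

Where does each member end up? The products are the five-membered rings `COC(OC)[C@@H]1C=C(C(F)(F)F)OS1` and `CC(C)[C@@H]1C=C(C(F)(F)F)OS1`. For these two, the reaction energy in electronic energy between the separate, relaxed molecules of the two sides at ωB97M-V/def2-TZVP//B3LYP-D3(BJ)/def2-SVP in the gas phase for the isopropyl member, -57.6 kcal/mol, is higher than that for the dimethoxymethyl member, -60.4 kcal/mol.

Last, we go back to the barrier once more: the barrier in electronic energy above the separated molecules at B3LYP-D3(BJ)/def2-SVP in the gas phase for the dimethoxymethyl member, 5.7 kcal/mol, is lower than that for the isopropyl member, 9.2 kcal/mol.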